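`CO[C@@H:3]1[C:4](=O)[CH:1]=[C:6]1O[Si](C)(C)C>>CO/[CH:3]=[C:6](/O[Si](C)(C)C)[CH:1]=[C:4]=O`

`CO[C@H:3]1[C:4](=O)[CH:1]=[C:6]1c1ccc(C)cc1>>CO/[CH:3]=[C:6](/c1ccc(C)cc1)[CH:1]=[C:4]=O`

Each of the two reactions drawn here, read from left to right, is an electrocyclic ring opening of a cyclobutenone to a vinylketene.

Single change between the two: the group on C6, a trimethylsiloxy group in the trimethylsiloxy member and a 4-methylphenyl group in the 4-methylphenyl member. In the trimethylsiloxy member an oxygen joins C6 to a silicon carrying three methyl groups; in the 4-methylphenyl member a carbon of the benzene ring is bonded straight to C6, with the methyl group para to that bond. Each reactant is built on a four-membered ring of carbon atoms. Going round it, C3 bears a methoxy group and a hydrogen, C4 is the ketone carbon, C1 bears a hydrogen, and C6 closes back onto C3, with a double bond between C1 and C6. In both reactions C4-C3 breaks and the ring opens. C1-C6 drops to a single bond, C4-C1 rises to a double bond, and C6-C3 rises to a double bond. The changed group sits on C6, an atom that keeps its bonded neighbours and stands next to C3, which loses its bond to C4. Each product is an open-chain vinylketene, running from the methoxy-bearing C3 through C6 and C1 to C4, which keeps its oxygen as the ketene end.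

Both members' barriers are counted from the reactant at its lowest located minimum; the energies at both levels rest on the geometries optimised at B3LYP-D3(BJ)/def2-SVP; all barriers here are electronic energies in the gas phase; gaps of 1.0 kcal/mol or less are left uncalled. At B3LYP-D3(BJ)/def2-SVP the barrier is 35.2 kcal/mol for the trimethylsiloxy member and 33.4 kcal/mol for the 4-methylphenyl member, a gap of 1.8 kcal/mol with the 4-methylphenyl member as the lower. The trimethylsiloxy member comes to a barrier of 38.7 kcal/mol at ωB97M-V/def2-TZVP, the 4-methylphenyl member to one of 37.5 kcal/mol; the gap is 1.2 kcal/mol, and the lower barrier is the 4-methylphenyl member's. The trimethylsiloxy member's barrier moves by +3.5 kcal/mol from B3LYP-D3(BJ)/def2-SVP to ωB97M-V/def2-TZVP, the 4-methylphenyl member's by +4.1 kcal/mol; the gap, the 4-methylphenyl member's barrier less the trimethylsiloxy member's, goes from -1.8 kcal/mol to -1.2 kcal/mol: a move of 0.6 kcal/mol. For the 350 pairs counted in this class, which 307 reactions make up, the sizes of the moves have these medians: 3.1 kcal/mol for a barrier, 0.5 kcal/mol for a gap; for eight of ten gaps the move is 0.9 kcal/mol or less; 237 of the pairs have a gap that is called at B3LYP-D3(BJ)/def2-SVP: at ωB97M-V/def2-TZVP the order is kept in 192 of these, turned round in none and too close to call in 45; this pair is one of those counted. For a further pair of this class, the gap at ωB97M-V/def2-TZVP is estimated as the gap at B3LYP-D3(BJ)/def2-SVP, plus or minus 0.9 kcal/mol in eight cases of ten; a barrier by itself moves by 3.1 kcal/mol in the median, at least twice as far as a gap (0.5 kcal/mol); what is counted is what the change of level does to a pair's gap, not the error of either level. Here the gap moves by 0.6 kcal/mol, which is within the allowance of 0.9 kcal/mol; the pair's order holds: the 4-methylphenyl member has the lower barrier at B3LYP-D3(BJ)/def2-SVP and at ωB97M-V/def2-TZVP.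

How often such an estimate holds was counted on some computed cases of the class; for further cases it may hold less often.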